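What sits on the reacting atoms? In `C[N@@+:7](c1ccccc1)([CH2:6][C:8]#[CH:5])[O-:3]>>C[N:7](c1ccccc1)[O:3][CH:5]=[C:8]=[CH2:6]`, N7 carries a positive formal charge and four groups: a methyl group, a phenyl group, O3 with a negative formal charge, and the methylene carbon C6. C6 is joined to C8, and a triple bond joins C8 to the terminal carbon C5, which bears one hydrogen.

As drawn, from left to right, this step is a [2,3] shift of propargylamine N-oxides to O-allenyl hydroxylamines.

Which bonds change, and between which atoms? C5-O3 forms, joining the oxygen to the terminal carbon of the alkyne. C6-N7 breaks, parting the three-carbon chain from N7. C8-C6, a single bond in the reactant, rises to a double bond. C5-C8, a triple bond in the reactant, is a double bond in the product.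

What does the product hold at these atoms? N7 now has three groups, and neither N7 nor O3 has a formal charge. O3 links N7 to C5. The chain C5, C8, C6 is an allene with C8 at its centre and C6 as its methylene end.

Barriers are heights above the reactant at its lowest located minimum; all barriers rest on electronic energies from B3LYP-D3(BJ)/def2-SVP; the structures are the gas-phase ones throughout, and a solvent model is laid on them in single-point calculations. This step's barrier is 14.7 kcal/mol in a conductor-like polarizable continuum model of acetonitrile and 13.9 kcal/mol in the SMD (solvation model based on density) continuum model of acetonitrile; that makes a shift of -0.8 kcal/mol. Among the steps counted for the class, 36 in all, a median shift of -1.1 kcal/mol is found, and a span of -1.7 kcal/mol to -0.8 kcal/mol for eight of ten; this step is one of the counted; it lies at the upper edge of that span. Should a further step of the class come up, the barrier in the SMD model of acetonitrile is estimated as the one in the conductor-like model of acetonitrile less 1.1 kcal/mol; the margin on that is 0.6 kcal/mol, the farthest that the span runs from its median; such a margin leaves each model's own error aside; with 0.6 kcal/mol of margin on 1.1 kcal/mol, eight cases of ten share the sign of the shift, while its size runs from -1.7 kcal/mol to -0.8 kcal/mol: which way is settled, how far is not. This step's barrier by the rule is 14.7 kcal/mol less 1.1 kcal/mol, which is 13.6 kcal/mol; the barrier computed in the SMD model of acetonitrile is 13.9 kcal/mol, so that 0.3 kcal/mol lies between the two, inside the margin; had nothing been taken off, 0.8 kcal/mol would lie between the two. On the same geometries the more reliable ωB97M-V/def2-TZVP puts this step's gas-phase barrier 10.0 kcal/mol higher than B3LYP-D3(BJ)/def2-SVP does.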